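`[Pd+:4]<-1(<-[P:3](C)(c2ccccc2[P:6]1(C)C)C)[CH2:5][CH2:1]c1c(/C=N/OC(=O)c2ccc(Br)cc2)cc2c(cccc2)n1`

Both sides of this step keep the quinoline ring, with its oxime ester arm and bromobenzoate end, and both keep the chelate ring that holds P3 and P6 on palladium. We write the step on the board: `[Pd+:4]<-1(<-[P:3](C)(c2ccccc2[P:6]1(C)C)C)[CH2:5][CH2:1]c1c(/C=N/OC(=O)c2ccc(Br)cc2)cc2c(cccc2)n1>>[PdH+:4]<-1<-2(<-[P:6](C)(c3c(cccc3)[P:3]1(C)C)C)<-[CH2:5]=[CH:1]2c1c(/C=N/OC(=O)c2ccc(Br)cc2)cc2ccccc2n1`. The step is the loss of a beta hydrogen from a cationic palladium alkyl to the metal. An arrow marks a ligand atom that lends electrons to the metal, and neighbouring carbons with arrows are held side-on as one unit. Both geometries and energies were taken from a neural network potential, OrbMol v2. We begin on the left side, at the metal. In the starting complex Pd4 holds bis(dimethylphosphino)benzene, and the chain C5-C1 completes the set of ligands. C1 sits on the quinoline carbon next to the ring nitrogen, and the oxime arm sits on the neighbouring ring carbon. The complex bears one positive charge, with no counterion. Now we follow the atoms that move. By the drawing, Pd4-H1 forms, and C1-H1 breaks; C1 joins Pd4 as part of the bound alkene. What does the drawing leave out about H1 at the start? At the start H1 and C1 are held by Pd4 in an agostic contact, which the drawing leaves out. Which groups face each other across palladium, and does a rearranged form enter? On Pd4, C5 lies opposite P3 at the start and the former H1 opposite P6 at the end; forms with the ligands rearranged were not examined. How far has H1 travelled at the transition state? In the reactant form C1-H1 is 1.17 Å, at the saddle point 1.72 Å. Pd4-H1 is 1.60 Å in the transition structure and 1.58 Å in the product form. What do the carbons of the chain do meanwhile? Pd4-C1 is 2.36 Å in the reactant form and 2.27 Å in the transition state. At the saddle point Pd4-C5 measures 2.14 Å; it is 2.02 Å in the reactant form and 2.24 Å in the product form. At the saddle point C5-C1 measures 1.41 Å; it is 1.50 Å in the reactant form and 1.37 Å in the product form. And how do the phosphorus atoms answer? In the reactant form Pd4-P6 is 2.24 Å, at the saddle point 2.31 Å, in the product form 2.34 Å. Pd4-P3 is 2.34 Å in the reactant form, 2.28 Å in the transition structure and 2.24 Å in the product form. The angle C5-Pd4-P6 moves from 94° through 93° at the transition state to 85°. We leave the geometry for the energies. OrbMol v2 imitates ωB97M-V/def2-TZVPD; a small network trained at this level on like steps corrected its electronic energies. Zero-point energy is left out of the electronic energies, while a hydrogen moves in this step. The measure is gas-phase electronic energy, from the starting minimum, unless said otherwise. The step demands a climb of 7.3 kcal/mol in electronic energy to the saddle point, and we write down 7.2 kcal/mol as the free energy of activation at 298 K and one atmosphere (low modes after Grimme). The path was traced from a single initial conformer. The second minimum sits 5.3 kcal/mol above the first in electronic energy. The free energy of the step at 298 K comes to 5.1 kcal/mol. The correction enters the electronic energy only, and the thermal terms are the potential's own. One barrier of the step, forward or back, lies near the method's error. The remaining steps of the cycle were not calculated.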